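I start at the reactant end of the path. Every bond stands as drawn on the left. Here is the reaction: `COC(=O)[C:5](=[CH2:2])[CH2:1][S@@+:8](C)[CH-:6]C(=O)OC>>COC(=O)[C:5]([CH2:2][C@H:6](C(=O)OC)[S:8]C)=[CH2:1]`.

I read the left side atom by atom. S8 carries the formal positive charge. It holds three carbons: a methyl group, C1 and C6. C6 carries the formal negative charge, one hydrogen and an ester group. So the two formal charges sit on neighbouring atoms. C1 is a methylene carbon joined to C5. C5 bears a second ester group and a double bond to C2, a methylene end. C6, S8, C1, C5 and C2 make up a chain, with C6 and C2 at its two ends.

Now the right side. S8 is neutral and holds its methyl group and C6. C6 keeps its hydrogen, its ester group and S8, and it has gained C2 as a neighbour. C5 keeps its ester group, and its double bond now goes to C1.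

I commit to the bookkeeping. C2-C6 forms. C1-S8 breaks. C5-C1 rises to a double bond. C2-C5 drops to a single bond.

The step drawn here, read from left to right, is a [2,3]-sigmatropic rearrangement of an allylic sulfonium or ammonium ylide.

The drawing gives me connections. For everything beyond connections I turn to the calculation. For the numbers to come, unless the sentence names something else, read every energy as electronic energy at B3LYP-D3(BJ)/def2-SVP in the gas phase and every barrier as measured from the minimum at the reactant end of the path. For the bonds, by bond order is meant the Wiberg bond order in the IAO basis, by charge the IAO charge.

The atoms to watch are C2 and C6, and C1 and S8. 2% into the stretch of the path in which the bonds change, the electronic energy at B3LYP-D3(BJ)/def2-SVP in the gas phase stands at 2.9 kcal/mol above the minimum at the reactant end of the path; C2-C6 is 3.13 Å long (bond order 0.04), C1-S8 is 1.95 Å long (0.74).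

I keep my eye on those same atoms and move along the path. Where does the transition state lie? The transition state lies at 43% of the stretch of the path in which the bonds change. And how do C2-C6 and C1-S8 stand at that point? 43% into the stretch of the path in which the bonds change, the electronic energy at B3LYP-D3(BJ)/def2-SVP in the gas phase stands at 7.8 kcal/mol above the minimum at the reactant end of the path; C2-C6 is 2.49 Å long (bond order 0.27), C1-S8 is 2.30 Å long (0.45).

How high is this barrier? The calculation gives a 7.8 kcal/mol barrier at B3LYP-D3(BJ)/def2-SVP in the gas phase, in electronic energy, above the minimum at the reactant end of the path. Beside it stands a 15.5 kcal/mol barrier at ωB97M-V/def2-TZVP//B3LYP-D3(BJ)/def2-SVP in the gas phase, in electronic energy, above the minimum at the reactant end of the path.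

Is this transition state early or late? At the transition state the two forming and breaking bonds stand, on average, at 36% of their change in bond order; under 40% counts as early and over 60% as late, so it is early; the per cent of the stretch measures something else, the place on the way.

I note the shape of the whole climb and descent. The path runs in one stage.

I go back to C2-C6 and C1-S8 once more, on the far side of the barrier. 99% into the stretch of the path in which the bonds change, the electronic energy at B3LYP-D3(BJ)/def2-SVP in the gas phase stands at 18.9 kcal/mol below the minimum at the reactant end of the path; C2-C6 is 1.59 Å long (bond order 0.93), C1-S8 is 2.92 Å long (0.04).

The path goes on beyond the point at 99% of that stretch: the energy there is still 17.0 kcal/mol above the minimum at the product end of the path. The whole step has a -35.9 kcal/mol reaction energy at B3LYP-D3(BJ)/def2-SVP in the gas phase, in electronic energy, between the minima at the two ends of the path.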